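What is the barrier of the step `COC(=O)O[C:8]1=[CH:3][CH:7]=[CH:6][C@:1]1(C)[C:2](=O)OC>>COC(=O)O[C@@:8]1([C:2](=O)OC)[CH:3]=[CH:7][CH:6]=[C:1]1C`, and how does the quoted value vary with the kind of energy, the level and the medium?

The ring of the reactant has five atoms, all carbon. C1 bears a methyl group and the ester group, attached through its carbonyl carbon C2. The ring neighbour C8 bears the carbonate oxygen and is drawn double to C3. In the product, C8 bears both the carbonate oxygen and the ester group, and C1 keeps the methyl group. C2-C8 forms and C2-C1 breaks. C8-C3 drops to a single bond, C7-C6 drops to a single bond, C3-C7 rises to a double bond and C1-C6 rises to a double bond.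

As drawn, from left to right, this step is a [1,5]-sigmatropic shift of an acyl group around a cyclopentadiene ring.

One would expect a carbonyl-bearing group to move more easily than a plain alkyl group. The forecaster reasoned that the empty orbital on C2 should accept electron density from the ring in a bridged geometry. The forecaster expected the carbonate oxygen on C8 to help by pushing electron density into the ring. The methyl group on C1 was expected to ease departure of the ester group. The forecaster concluded that the barrier should be distinctly under that of an alkyl shift.

The forecaster reasoned that the reactant should gain conjugation from its oxygen on a double-bonded ring carbon. It thought that the product should gain from oxygen and ester sharing one carbon. The methyl group on the new ring double bond should also help a little. The forecaster concluded that these effects should nearly cancel and leave the product slightly downhill.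

Energies are given in electronic energy at ωB97M-V/def2-TZVP//B3LYP-D3(BJ)/def2-SVP in the gas phase, unless something else is named, and a barrier is counted from the reactant at its lowest located minimum. For this saddle point the calculation gives a 33.0 kcal/mol barrier in electronic energy above the reactant at its lowest located minimum at ωB97M-V/def2-TZVP//B3LYP-D3(BJ)/def2-SVP in the gas phase. The blind forecast of 28.0 kcal/mol for the barrier in electronic energy above the reactant at its lowest located minimum at ωB97M-V/def2-TZVP//B3LYP-D3(BJ)/def2-SVP in the gas phase lies 5.0 kcal/mol under the calculated value.

The first correction leaves a 31.6 kcal/mol barrier in electronic energy with zero-point energy above the reactant at its lowest located minimum at ωB97M-V/def2-TZVP//B3LYP-D3(BJ)/def2-SVP in the gas phase. Enthalpy brings a 31.4 kcal/mol barrier in enthalpy above the reactant at its lowest located minimum at ωB97M-V/def2-TZVP//B3LYP-D3(BJ)/def2-SVP in the gas phase. Free energy brings a 32.6 kcal/mol barrier in free energy (harmonic, 1 atm) above the reactant at its lowest located minimum at ωB97M-V/def2-TZVP//B3LYP-D3(BJ)/def2-SVP in the gas phase.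

The standard state of a free energy for dissolved species is the reference concentration assigned to each of them, given as a molarity where a gas uses a pressure. On that footing, with the low modes treated apart, the calculation has a 32.0 kcal/mol barrier in free energy (low modes after Grimme, 1 M) above the reactant at its lowest located minimum at ωB97M-V/def2-TZVP//B3LYP-D3(BJ)/def2-SVP in the gas phase.

The geometries stay fixed while the level changes: the barrier in electronic energy above the reactant at its lowest located minimum in the gas phase, always with the saddle point and the minima on both sides as optimised at B3LYP-D3(BJ)/def2-SVP, comes to 30.2 kcal/mol at B3LYP-D3(BJ)/def2-SVP, 31.8 kcal/mol at B3LYP/6-31G(d), 30.5 kcal/mol at B3LYP-D3(BJ)/6-31G(d), 33.4 kcal/mol at ωB97X-D/def2-TZVP and 33.0 kcal/mol at ωB97M-V/def2-TZVP.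

The continuum solvents come last: going from the gas phase to the SMD (solvation model based on density) continuum model of acetonitrile at B3LYP-D3(BJ)/def2-SVP, in electronic energy, lowers the barrier, counted from the reactant at its lowest located minimum, by 1.2 kcal/mol, and going from the gas phase to the SMD (solvation model based on density) continuum model of toluene at B3LYP-D3(BJ)/def2-SVP, in electronic energy, moves the barrier, counted from the reactant at its lowest located minimum, by 0.7 kcal/mol, which counts as about the same.

The step has a reaction energy of 0.0 kcal/mol in electronic energy between the minima at the two ends of the path at ωB97M-V/def2-TZVP//B3LYP-D3(BJ)/def2-SVP in the gas phase. The blind forecast of -3.0 kcal/mol for the reaction energy in electronic energy between the separate, relaxed molecules of the two sides at ωB97M-V/def2-TZVP//B3LYP-D3(BJ)/def2-SVP in the gas phase lies 2.9 kcal/mol under the calculated value.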